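The bonds that have to change stand in the labelled drawing `CCC[CH2:8][C:1](=[O:4])[N-:6][N+:2](C)(C)C>>CCC[CH2:8][N:6]=[C:1]=[O:4].C[N:2](C)C`: C8-N6 forms, C8-C1 breaks and N6-N2 breaks. C1-N6 rises to a double bond in the same step. In the reactant, N6 bears the negative formal charge and N2 the positive one. The methylene carbon C8 passes from C1 to N6, and N2 leaves with its three methyl groups as `CN(C)C`, beside `CCCCN=C=O`.

As drawn, from left to right, this step is a Curtius-type rearrangement of an N-acyl aminimide, the carbon group passing from the acyl carbon to nitrogen as the tertiary amine leaves.

Which number is the barrier of this one saddle point? What does it become under another kind of energy, and what under another level?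

Unless the sentence names something else, read every energy as electronic energy at ωB97M-V/def2-TZVP on geometries from B3LYP-D3(BJ)/def2-SVP in the gas phase and every barrier as measured from the reactant at its lowest located minimum. On that footing the calculation finds a 37.2 kcal/mol barrier at ωB97M-V/def2-TZVP//B3LYP-D3(BJ)/def2-SVP in the gas phase, in electronic energy, above the reactant at its lowest located minimum.

What do the vibrations do to this number? Zero-point energy comes in first, and with it the saddle point stands at a 33.2 kcal/mol barrier at ωB97M-V/def2-TZVP//B3LYP-D3(BJ)/def2-SVP in the gas phase, in electronic energy with zero-point energy, above the reactant at its lowest located minimum. Enthalpy is the next kind, with a 34.3 kcal/mol barrier at ωB97M-V/def2-TZVP//B3LYP-D3(BJ)/def2-SVP in the gas phase, in enthalpy, above the reactant at its lowest located minimum. Free energy then brings a 31.5 kcal/mol barrier at ωB97M-V/def2-TZVP//B3LYP-D3(BJ)/def2-SVP in the gas phase, in free energy (harmonic, 1 atm), above the reactant at its lowest located minimum.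

Soft vibrations can be handled separately. In the treatment after Grimme, the entropy of each vibration lies between that of a harmonic oscillator and that of a free rotor, a softer vibration lying closer to the rotor, while zero-point energy and enthalpy stay harmonic. This treatment yields a 31.8 kcal/mol barrier at ωB97M-V/def2-TZVP//B3LYP-D3(BJ)/def2-SVP in the gas phase, in free energy (low modes after Grimme, 1 atm), above the reactant at its lowest located minimum.

What of the standard state? The harmonic treatment gives a 31.5 kcal/mol barrier at ωB97M-V/def2-TZVP//B3LYP-D3(BJ)/def2-SVP in the gas phase, in free energy (harmonic, 1 M), above the reactant at its lowest located minimum. The treatment after Grimme gives a 31.8 kcal/mol barrier at ωB97M-V/def2-TZVP//B3LYP-D3(BJ)/def2-SVP in the gas phase, in free energy (low modes after Grimme, 1 M), above the reactant at its lowest located minimum.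

Does the barrier stay put when the geometries are kept and the electronic method is exchanged? With the saddle point and the minima on both sides kept as optimised at B3LYP-D3(BJ)/def2-SVP, the barrier in electronic energy above the reactant at its lowest located minimum in the gas phase comes to 33.3 kcal/mol at B3LYP-D3(BJ)/def2-SVP, 29.5 kcal/mol at B3LYP/6-31G(d), 30.4 kcal/mol at B3LYP-D3(BJ)/def2-TZVP, 37.9 kcal/mol at M06-2X/6-311+G(d,p) and 37.2 kcal/mol at ωB97M-V/def2-TZVP.

How far does each of the others stand from the level of the geometries? With B3LYP-D3(BJ)/def2-SVP as the reference, B3LYP/6-31G(d)//B3LYP-D3(BJ)/def2-SVP gives a barrier, counted from the reactant at its lowest located minimum, that is 3.8 kcal/mol lower, in electronic energy in the gas phase. Next, with B3LYP-D3(BJ)/def2-SVP as the reference, B3LYP-D3(BJ)/def2-TZVP//B3LYP-D3(BJ)/def2-SVP gives a barrier, counted from the reactant at its lowest located minimum, that is 2.9 kcal/mol lower, in electronic energy in the gas phase. Then, with B3LYP-D3(BJ)/def2-SVP as the reference, M06-2X/6-311+G(d,p)//B3LYP-D3(BJ)/def2-SVP gives a barrier, counted from the reactant at its lowest located minimum, that is 4.6 kcal/mol higher, in electronic energy in the gas phase.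

Where does the step lead? The path ends with a -27.5 kcal/mol reaction energy at B3LYP-D3(BJ)/def2-SVP in the gas phase, in electronic energy, between the minima at the two ends of the path. It also shows a -22.6 kcal/mol reaction energy at ωB97M-V/def2-TZVP//B3LYP-D3(BJ)/def2-SVP in the gas phase, in electronic energy, between the minima at the two ends of the path.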